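The groups on the reacting atoms can be read from the drawing: `CC(=O)[N-:1]/[N+:5](C)=[N:2]/C1CC1.Cl[C:8]#[CH:4]>>CC(=O)[N:1]1[N:5](C)[N:2](C2CC2)[C:8](Cl)=[CH:4]1`. As drawn, from left to right, this step is a 1,3-dipolar cycloaddition of an azimine to an alkyne. The azimine is an open chain of three nitrogen atoms. Its terminal atom N1 bears an acetyl group and the formal negative charge; the central atom N5 bears a methyl group and the formal positive charge; the other terminal atom, N2, bears a cyclopropyl group and is joined to N5 by a double bond. The alkyne has a chlorine atom on C8 and a hydrogen atom on C4, and a triple bond joins these two carbons. Each end of the nitrogen chain bonds to one alkyne carbon. N2-C8 forms between the cyclopropyl-bearing nitrogen and the chlorine-bearing carbon, and N1-C4 forms between the acetyl-bearing nitrogen and the hydrogen-bearing carbon. In the same step, N2-N5 drops to a single bond and C8-C4 drops to a double bond. The product is a five-membered ring of three nitrogen atoms and two carbon atoms, and it carries no formal charges. Every structure stays as optimised in the gas phase; a solvent model changes the energy alone; the level is B3LYP-D3(BJ)/def2-SVP throughout, and the kind of energy is electronic; barriers are heights above the separated molecules. This step's barrier stands at 7.2 kcal/mol in the gas phase and at 10.5 kcal/mol in a conductor-like polarizable continuum model of acetonitrile; that makes a shift of +3.3 kcal/mol. In the class as counted, 406 steps, the same change of medium shifts the barrier by +3.6 kcal/mol in the median, and by +1.4 kcal/mol to +5.9 kcal/mol in eight of ten; this step, itself counted, lies within that span. When a further step of the class is taken up, the barrier in the conductor-like model of acetonitrile is estimated as the one in the gas phase plus 3.6 kcal/mol; that estimate has a margin of 2.3 kcal/mol, the farthest that the span runs from its median; what the margin covers is the shift's spread among the counted steps, not a model's error; at 2.3 kcal/mol the margin is over half of the median's 3.6 kcal/mol: the rule says which way the barrier shifts rather than how far. On the present step 7.2 kcal/mol plus 3.6 kcal/mol comes out at 10.8 kcal/mol, and the calculation in the conductor-like model of acetonitrile has 10.5 kcal/mol, and that leaves 0.3 kcal/mol, inside the margin; with nothing added the gap would be 3.3 kcal/mol.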